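`C[Si](C)(C)C[n:6]1[n:4][c:1](C)[o:8][c:9]1=O>>C[Si](C)(C)C[N-:6][N+:4]#[C:1]C.O=[C:9]=[O:8]`

`C[c:1]1[n:4][n:6](-c2cccnc2)[c:9](=O)[o:8]1>>C[C:1]#[N+:4][N-:6]c1cccnc1.O=[C:9]=[O:8]`

Read from left to right, both reactions drawn here are of one class: each is a loss of carbon dioxide from a 1,3,4-oxadiazol-2(3H)-one to a nitrile imine.

What stays the same in the (trimethylsilyl)methyl member and the 3-pyridyl member is the five-membered ring and the methyl group on it. Going round the ring, C1 carries that methyl group and is bonded to N4 and O8; N4 is bonded to N6, and N6 to C9; C9 carries an exocyclic oxygen and closes the ring through O8. The same two ring bonds break in both reactions, C1-O8 and N6-C9, and no bond forms between atoms that were apart. C1-N4 is drawn as a triple bond in the product, and C9-O8 rises to a double bond. The one group that is changed sits on N6, an atom that loses a bond, namely the one to C9. In the (trimethylsilyl)methyl member, N6 carries a methylene carbon, which bears a silicon atom with three methyl groups. In the 3-pyridyl member, N6 carries a carbon of a pyridine ring, and one further ring carbon stands between that carbon and the ring nitrogen. C9, O8 and the exocyclic oxygen leave as carbon dioxide. The other product is the nitrile imine, with the methyl group on C1, a formal positive charge on N4, and a formal negative charge on N6, which keeps the changed group.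

Both kinds of energy are asked on one set of geometries, optimised at B3LYP-D3(BJ)/def2-SVP, with the harmonic frequencies from there; the zero of both barriers is the reactant at its lowest located minimum; the numbers compared are barriers at B3LYP-D3(BJ)/def2-SVP in the gas phase; which barrier is the lower is said only for gaps over 1.0 kcal/mol; the free energies are for 298.15 K, each molecule taken as an ideal gas at 1 atm.

For the (trimethylsilyl)methyl member the barrier in electronic energy is 55.0 kcal/mol, for the 3-pyridyl member it is 53.1 kcal/mol; the gap is 1.9 kcal/mol, and the lower barrier is the 3-pyridyl member's.

The (trimethylsilyl)methyl member's barrier stands at 50.6 kcal/mol and the 3-pyridyl member's at 47.3 kcal/mol in free energy; the 3-pyridyl member's is the lower by 3.3 kcal/mol.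

The barriers move by -4.4 kcal/mol for the (trimethylsilyl)methyl member and by -5.8 kcal/mol for the 3-pyridyl member between electronic energy and free energy; with its sign, as the 3-pyridyl member's barrier less the (trimethylsilyl)methyl member's, the gap reads -1.9 kcal/mol and then -3.3 kcal/mol: a move of 1.4 kcal/mol.

For the 86 pairs counted in this class, which 41 reactions make up, a barrier's move has a median size of 5.6 kcal/mol, a gap's move one of 0.5 kcal/mol, and eight of ten gaps move by no more than 1.2 kcal/mol; of the 29 pairs whose gap is called in electronic energy, the order is kept in free energy by 28, turned round by none and too close to call for 1; this pair is among those counted.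

With a further pair of the class in view, the gap in free energy is usually found within 1.2 kcal/mol of the gap in electronic energy; the barriers themselves move at least twice as far: 5.6 kcal/mol in the median against 0.5 kcal/mol; these numbers leave aside how near the harmonic treatment comes to the truth.

For this pair the gap's move is 1.4 kcal/mol: beyond the 1.2 kcal/mol of eight in ten; and the order stands: the lower barrier is the 3-pyridyl member's in electronic energy and in free energy.

How often such an estimate holds was counted on some computed cases of the class; for further cases it may hold less often.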